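`CC1=NC[CH2:7][O:1]1`

Two hydrogens, H7a and H7b, sit on C7 in `CC1=NC[CH2:7][O:1]1>>CC1=NC[C-:7]=[O+:1]1.[H][H]`, and C7 is a methylene carbon bonded to the oxygen O1. The other neighbour of C7 is a second methylene carbon, which carries the ring nitrogen. The reactant `CC1=NC[CH2:7][O:1]1` is a five-membered ring of three carbons, one nitrogen and one oxygen. The second bond of O1 runs to the ring carbon that bears a methyl group and a double bond to nitrogen. What is called its class here: steps of two public data sets, computed anew, whose bonds form, break and change in order between the same elements and in the same pattern as this one's.

Four atoms take part in the reaction as written: C7, O1, H7a and H7b. Two bonds break in this step, C7-H7a and C7-H7b, and both belong to the same carbon. One bond forms, H7a-H7b, between the two hydrogens that C7 carried, and this bond is the whole of the second product, `[H][H]`. Each hydrogen is bonded to C7 alone in the reactant, and to the other hydrogen alone in that product. The remaining change is at C7-O1, which rises to a double bond. At the saddle point C7, H7a and H7b form a three-membered ring, and C7-O1 lies outside that ring. The second methylene carbon, the ring nitrogen and the methyl group each keep the bonds they have in the reactant. What is new in the other product, `CC1=NC[C-:7]=[O+:1]1`, is the double bond between C7 and O1: C7 bears a formal negative charge and neither hydrogen, and O1 bears a formal positive charge. The two formal charges stand on adjacent atoms, and the molecule as a whole is neutral. The five-membered ring is intact in this product.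

Both barriers are electronic energies in the gas phase, counted from the minimum at the reactant end of the path, on geometries from B3LYP-D3(BJ)/def2-SVP. 94.5 kcal/mol at M06-2X/def2-TZVP, 91.9 kcal/mol at ωB97M-V/def2-TZVP: this step's barrier moves by -2.6 kcal/mol between the two. Eight of ten of the 75 steps of its class computed alike show a move between -3.0 kcal/mol and -2.5 kcal/mol, with a median of -2.8 kcal/mol: this step lies inside that span. What to allow for on a next step of this class computed alike: 0.3 kcal/mol around the barrier at M06-2X/def2-TZVP with the class's median added, as in eight of ten or more of these steps. For this step too the sum came within the allowance: 91.7 kcal/mol, 0.2 kcal/mol from its barrier at ωB97M-V/def2-TZVP; without the median added the miss is 2.6 kcal/mol; this step is one of the 75 steps counted.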